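What separates two paths that leave from one starting structure and arrive at one product?

Both paths run through one step as drawn: `CC[N+:7]([B-:5](F)(F)[CH2:2][CH:3]=[CH2:8])=[C:9](C)C>>CC[N:7]([B:5](F)F)[C:9](C)(C)[CH2:8][CH:3]=[CH2:2]`. The starting structure is `CC[N+:7]([B-:5](F)(F)[CH2:2][CH:3]=[CH2:8])=[C:9](C)C` and the product is `CC[N:7]([B:5](F)F)[C:9](C)(C)[CH2:8][CH:3]=[CH2:2]` on either path, and the bonds that form and break are identical too. What differs is the name: one path is the allyl shift over the chair, the other the allyl shift over the boat.

Read the starting structure atom by atom. B5 carries two fluorines and an allyl group joined through C2. N7 carries an ethyl group and a double bond to C9, and C9 bears two methyl groups. The allyl group ends in the methylene carbon C8, double-bonded to C3.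

Now follow the bonds around. C8-C9 forms and C2-B5 breaks. In the same step, C3-C2 rises to a double bond, C8-C3 drops to a single bond and N7-C9 drops to a single bond. In the product the allyl group hangs on C9 through C8, and B5 keeps N7 and its two fluorines.

The reacting atoms B5, C2, C3, C8, C9 and N7 form a ring of six atoms at the transition state. On one path those six atoms lie roughly as in the chair form of cyclohexane, on the other roughly as in its boat form.

That leaves three things open. How long are the bond that forms and the bond that breaks at each saddle point? How high is each barrier? And what, if anything, goes with the barrier?

Start with the chair path, whose saddle point shows C8-C9 at 2.06 Å and C2-B5 at 1.88 Å at the transition state of the allyl shift over the chair path. The boat path has its saddle point at C8-C9 at 2.17 Å and C2-B5 at 2.00 Å at the transition state of the allyl shift over the boat path.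

A word on the measures behind the next remarks: charges are IAO charges and bond orders are Wiberg bond orders in the IAO basis, at B3LYP-D3(BJ)/def2-SVP. Where along the path does each saddle point stand? The transition state is central in both paths. For the atoms of the bond that forms and the bond that breaks, the two paths are about the same in the charge on C8, the charge on C2, the charge on B5 and the charge on C9, all at the transition state.

Now the energies. Unless something else is named, an energy here is an electronic energy at ωB97M-V/def2-TZVP on geometries from B3LYP-D3(BJ)/def2-SVP in the gas phase and a barrier is counted from the reactant at its lowest located minimum. The end points come up for comparison here: the reaction energy in electronic energy between the reactant and the product, each at its lowest located minimum at ωB97M-V/def2-TZVP//B3LYP-D3(BJ)/def2-SVP in the gas phase on the allyl shift over the chair path, -13.6 kcal/mol, and that on the allyl shift over the boat path, -13.6 kcal/mol, are about the same.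

Then the barriers themselves. In the calculation, going from the allyl shift over the chair path to the allyl shift over the boat path raises the barrier in electronic energy above the reactant at its lowest located minimum at ωB97M-V/def2-TZVP//B3LYP-D3(BJ)/def2-SVP in the gas phase by 9.0 kcal/mol, from 17.1 kcal/mol to 26.1 kcal/mol. The allyl shift over the chair path is favoured over the allyl shift over the boat path, of the paths computed.

Where do the two saddle points differ in geometry? Look at the forming bond: C8-C9 at the transition state of the allyl shift over the chair path, 2.06 Å, is shorter than that bond at the transition state of the allyl shift over the boat path, 2.17 Å. The breaking bond comes next: C2-B5 at the transition state of the allyl shift over the chair path, 1.88 Å, is shorter than that bond at the transition state of the allyl shift over the boat path, 2.00 Å.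

Does the barrier go along with the C2-B5 distance at the transition state in this pair?

In this pair the lower barrier in electronic energy above the reactant at its lowest located minimum at ωB97M-V/def2-TZVP//B3LYP-D3(BJ)/def2-SVP in the gas phase goes with the shorter C2-B5 distance at the transition state.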